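Notes for later on this step. Groups on the reacting atoms in `CC[CH:1]=[N+:5]=[N-:6].c1coc(C[C:4]#[CH:8])n1>>CC[C@H:1]1[N:5]=[N:6][C:4](Cc2ncco2)=[CH:8]1`: C1 carries an ethyl group and one hydrogen and is bound to N5, and N6 stands at the end of that chain. On the other partner, C8 is the terminal alkyne carbon with its hydrogen, and C4 carries a methylene leading to the oxazole ring.

The step drawn here, read from left to right, is a 1,3-dipolar cycloaddition of a diazo compound to an alkyne.

C1-C8 and N6-C4 form and close a ring of five atoms, C1-N5 drops to a single bond, and C4-C8 drops from a triple to a double bond.

How high should this be? From the structures, the ethyl group should lift the highest occupied orbital of the dipole a little. The forecaster reasoned that the alkyne would lack a withdrawing group to lower its empty orbital, so the frontier gap would stay fairly large. The forecaster thought the methylene would insulate the oxazole ring from the reacting carbons. The forecaster expected an ordinary barrier for an unactivated pair, counted from the weakly bound complex. It reasoned that the complex and the dipole's own stabilisation would have to be paid for before the new bonds gave anything back. For the overall energy, the forecaster reasoned that two pi bonds would trade for two sigma bonds in a new ring, and it expected an exothermic reaction energy from that trade.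

Now the barrier. Here the level is ωB97M-V/def2-TZVP//B3LYP-D3(BJ)/def2-SVP in the gas phase, energies are told in electronic energy and a barrier is measured from the complex of the two partners, save where something else is named. On that footing the calculation arrives at a 16.1 kcal/mol barrier above the complex of the two partners, in electronic energy at ωB97M-V/def2-TZVP//B3LYP-D3(BJ)/def2-SVP in the gas phase. The blind forecast of 22.0 kcal/mol for the barrier in electronic energy above the complex of the two partners at ωB97M-V/def2-TZVP//B3LYP-D3(BJ)/def2-SVP in the gas phase lies 5.9 kcal/mol over the calculated value.

Next, the kinds of energy. Zero-point energy brings the saddle point to a 16.6 kcal/mol barrier above the complex of the two partners, in electronic energy with zero-point energy at ωB97M-V/def2-TZVP//B3LYP-D3(BJ)/def2-SVP in the gas phase. With enthalpy the climb comes out as a 15.4 kcal/mol barrier above the complex of the two partners, in enthalpy at ωB97M-V/def2-TZVP//B3LYP-D3(BJ)/def2-SVP in the gas phase.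

The free energy of activation is the difference in Gibbs free energy between the saddle point and the starting minimum, the quantity that enters a rate through transition state theory.

The harmonic treatment gives a 20.4 kcal/mol barrier above the complex of the two partners, in free energy (harmonic, 1 atm) at ωB97M-V/def2-TZVP//B3LYP-D3(BJ)/def2-SVP in the gas phase. Treating the low modes after Grimme gives an 18.6 kcal/mol barrier above the complex of the two partners, in free energy (low modes after Grimme, 1 atm) at ωB97M-V/def2-TZVP//B3LYP-D3(BJ)/def2-SVP in the gas phase. Switching the standard state brings a 20.4 kcal/mol barrier above the complex of the two partners, in free energy (harmonic, 1 M) at ωB97M-V/def2-TZVP//B3LYP-D3(BJ)/def2-SVP in the gas phase, and for the Grimme treatment an 18.6 kcal/mol barrier above the complex of the two partners, in free energy (low modes after Grimme, 1 M) at ωB97M-V/def2-TZVP//B3LYP-D3(BJ)/def2-SVP in the gas phase. Seen from the method of the geometries, at B3LYP-D3(BJ)/def2-SVP in the gas phase, free energy (harmonic, 1 atm) in place of electronic energy raises the barrier, counted from the complex of the two partners, by 4.3 kcal/mol. Likewise, at B3LYP-D3(BJ)/def2-SVP in the gas phase, free energy (low modes after Grimme, 1 atm) in place of electronic energy raises the barrier, counted from the complex of the two partners, by 2.5 kcal/mol.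

Then the method. Keeping the geometries and swapping the energy evaluation, the barrier in electronic energy above the complex of the two partners in the gas phase, always with the saddle point and the minima on both sides as optimised at B3LYP-D3(BJ)/def2-SVP, comes to 14.0 kcal/mol at B3LYP-D3(BJ)/def2-SVP, 16.5 kcal/mol at M06-2X/6-311+G(d,p), 17.8 kcal/mol at ωB97X-D/def2-TZVP and 16.1 kcal/mol at ωB97M-V/def2-TZVP. Taken one at a time, with B3LYP-D3(BJ)/def2-SVP as the reference, M06-2X/6-311+G(d,p)//B3LYP-D3(BJ)/def2-SVP gives a barrier, counted from the complex of the two partners, that is 2.5 kcal/mol higher, in electronic energy in the gas phase. Next to it, with B3LYP-D3(BJ)/def2-SVP as the reference, ωB97X-D/def2-TZVP//B3LYP-D3(BJ)/def2-SVP gives a barrier, counted from the complex of the two partners, that is 3.8 kcal/mol higher, in electronic energy in the gas phase.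

Last, where the step leads. The step has a -54.2 kcal/mol reaction energy between the minima at the two ends of the path, in electronic energy at B3LYP-D3(BJ)/def2-SVP in the gas phase. The step also has a -57.8 kcal/mol reaction energy between the minima at the two ends of the path, in electronic energy at ωB97M-V/def2-TZVP//B3LYP-D3(BJ)/def2-SVP in the gas phase. The blind forecast of -42.0 kcal/mol for the reaction energy in electronic energy between the minima at the two ends of the path at ωB97M-V/def2-TZVP//B3LYP-D3(BJ)/def2-SVP in the gas phase lies 15.8 kcal/mol over the calculated value.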